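What would somebody make of `C=[CH:1][NH:3]O[C:2](=O)[O:7]C` who had only the drawing to go by? The forecaster pictured an exchange of two single bonds in one cyclic arrangement. It reasoned that the vinyl group would steady whatever partial charge builds up on its carbon. The forecaster thought that the handing over of the methoxy oxygen would look like an alkoxide going from the carbonyl carbon to that vinyl carbon. Of the two products, the forecaster judged the vinyl ether comfortable, and it judged the three-membered ring of carbon, nitrogen and oxygen costly to make. The step should therefore cost energy overall, the forecaster argued, and the costly ring should push the transition state to the late side. The forecaster expected both new bonds to have come a good distance there, and it expected a stretched N3-C1 beside a forming C1-O7 somewhat closer in. The forecaster reasoned that four bonds reorganising through an awkward arrangement, with poor overlap as nitrogen reaches for the carbonyl carbon, should give a large barrier.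

What has to be known before any of that can be weighed? To begin, what the drawing itself fixes. The labelled reaction is `C=[CH:1][NH:3]O[C:2](=O)[O:7]C>>C=[CH:1][O:7]C.O=[C:2]1O[NH:3]1`. In the reactant N3 carries the vinyl carbon C1, and the carbonyl carbon C2 carries the methoxy oxygen O7. Between reactant and products N3-C2 forms and C1-O7 forms, while C2-O7 breaks and N3-C1 breaks. The four labelled atoms make up a ring of four at the transition state. The products are `C=COC` and `O=C1NO1`.

How long are the four bonds at the saddle point? The calculation gives 1.49 Å for N3-C2 and 1.76 Å for C1-O7 and 1.60 Å for C2-O7 and 1.86 Å for N3-C1 at the transition state. Among the two bonds to O7, C1-O7 at the transition state, 1.76 Å, is longer than C2-O7, 1.60 Å.

Lengths alone do not say how far a bond has changed, so a second measure is needed, and its meaning has to be fixed beforehand: the bond orders are of Wiberg's kind, in the IAO basis and the charges are IAO charges, at B3LYP-D3(BJ)/def2-SVP on the data set's geometries. On the two forming bonds, the bond order of C1-O7 at the transition state, 0.53, is smaller than that of N3-C2, 0.74. On the two breaking bonds, the bond order of N3-C1 at the transition state, 0.49, is smaller than that of C2-O7, 0.60. What share of its change has each bond made? For the forming pair, N3-C2 has made 75% of its change in bond order at the transition state, and C1-O7 has made 49% of its change in bond order. For the breaking pair, C2-O7 has made 44% of its change in bond order, and N3-C1 has made 55% of its change in bond order. The comparison within the ring closure and the oxygen transfer is this: N3-C2 is further along than C1-O7 at the transition state. Over the whole ring of four, on average the four forming and breaking bonds stand at 56% of their change in bond order at the transition state.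

Where does the charge sit at that point? The calculation puts 0.63 e on C2 and -0.30 e on O7, and beside them 0.09 e on C1 and -0.17 e on N3.

Now the energies, and with them the question of what kind they are and whose. For everything below, the level is B3LYP-D3/TZVP in the gas phase and the energies are given in electronic energy, unless something else is named; a barrier is counted from the reactant as the data set optimised it on its own. The RGD1 data set reports no path followed from this saddle point at a DFT level; it assigned the saddle point to this reaction with a trained classifier; the energies, at B3LYP-D3/TZVP, are the set's own, and the bond orders and charges are ours, at B3LYP-D3(BJ)/def2-SVP on the set's geometries.

How high is the climb? The calculation gives a barrier in electronic energy at B3LYP-D3/TZVP in the gas phase (above the reactant as the data set optimised it on its own) that comes to 104.9 kcal/mol. What do the two products cost against the reactant? The calculation gives a reaction energy of 42.5 kcal/mol in electronic energy at B3LYP-D3/TZVP in the gas phase (between the molecules of the two sides, each as the data set optimised it on its own). And the way back? For that direction the calculation gives a reverse barrier in electronic energy at B3LYP-D3/TZVP in the gas phase (above the separate products, each as the data set optimised it on its own) that comes to 62.4 kcal/mol.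

That leaves the four items to be checked one by one. On the forming bond to oxygen: the blind forecast of 1.85 Å for C1-O7 at the transition state came out 0.09 Å too long, which counts as a hit. On the breaking bond to nitrogen: the forecast of 1.95 Å for N3-C1 came out 0.09 Å too long, which counts as a hit. On the position of the saddle point: the blind forecast that the transition state would be late does not hold: the saddle point is central. On the height of the barrier: the blind forecast of 55.0 kcal/mol for the barrier in electronic energy at B3LYP-D3/TZVP in the gas phase (above the reactant as the data set optimised it on its own) came out 49.9 kcal/mol too low.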